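`C[N-:9][N+:4](=[CH2:1])/[CH:5]=N/N`

Two bonds carry this rearrangement: N9-C5 forms and C5-N4 breaks. The reactant is `C[N-:9][N+:4](=[CH2:1])/[CH:5]=N/N`, the product `C[N:9](/[CH:5]=N/N)[N:4]=[CH2:1]`. In the reactant as drawn, N4 bears a formal positive charge and holds three partners: the methylene carbon C1 through a double bond, the carbon C5 of the side chain, and the neighbouring nitrogen N9. N9 bears a formal negative charge and carries a methyl group. C5 is itself doubly bonded to a nitrogen that carries a terminal amino group. In the product both formal charges are gone. C5, with its whole side chain, is attached to N9, which keeps its methyl group and its link to N4, and N4 keeps its double bond to C1. The side chain thus moves from one nitrogen to the adjacent one, and the three atoms N4, N9 and C5 are the ones to watch.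

The drawn structures leave several things open. How high is the barrier for this shift? Where on the path does the transition state lie? How far has each of the two bonds changed at the points that the path passes through? Does the change take place in one stage or in several?

Two conventions are needed for the numbers. For the energies, barriers are counted from the minimum at the reactant end of the path; unless something else is named they are given in electronic energy, in the gas phase, at B3LYP-D3(BJ)/def2-SVP. For the bonds, the bond orders are of Wiberg's kind, in the IAO basis.

The path is followed from the reactant end, with attention to the distance between N9 and C5 and to the state of the bond that still holds C5 on N4. On the way to the saddle point, 24% into the stretch of the path in which the bonds change, the electronic energy at B3LYP-D3(BJ)/def2-SVP in the gas phase stands at 39.4 kcal/mol above the minimum at the reactant end of the path; N9-C5 is 1.96 Å long (bond order 0.17), C5-N4 is 1.47 Å long (0.89).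

The next thing to look at is the top of the profile and its position. As to the location, the transition state comes at 47% of the stretch of the path in which the bonds change. By a second criterion, judged by how far the bond changes have come, the transition state is central. The two bonds can be compared there as well: at the transition state, C5-N4 is less advanced than N9-C5. Each bond also has its own midpoint on the path: N9-C5 is half changed at 48% of the stretch of the path in which the bonds change, and C5-N4 is half changed at 56% of that stretch. On the question of stages, the path runs in one stage.

The height of the saddle point comes out as a 53.2 kcal/mol barrier in electronic energy above the minimum at the reactant end of the path at B3LYP-D3(BJ)/def2-SVP in the gas phase. A single-point energy on the same geometries yields a 52.2 kcal/mol barrier in electronic energy above the minimum at the reactant end of the path at ωB97M-V/def2-TZVP//B3LYP-D3(BJ)/def2-SVP in the gas phase.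

Beyond the saddle point the same three atoms remain the ones to watch, now with C5 on the side of N9 and the link to N4 as the open quantity. On the product side, 74% into the stretch of the path in which the bonds change, the electronic energy at B3LYP-D3(BJ)/def2-SVP in the gas phase stands at 29.6 kcal/mol above the minimum at the reactant end of the path; N9-C5 is 1.51 Å long (bond order 0.90), C5-N4 is 1.87 Å long (0.18).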